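The bonds to be made and broken stand in `C[C:1](=[O:10])[CH:6]=[C:4]=[O:2].CC[C:7]#[CH:8]>>CC[c:7]1[c:4](=[O:2])[cH:6][c:1](C)[o:10][cH:8]1`: O10-C8 and C4-C7 form, and no bond of the drawn reactants breaks outright. As drawn, from left to right, this step is a [4+2] cycloaddition of an alpha-oxoketene with an alkyne to a 4H-pyran-4-one.

The alpha-oxoketene is `C[C:1](=[O:10])[CH:6]=[C:4]=[O:2]`. Its methyl group sits on C1, the carbonyl carbon, which holds O10 by a double bond. C1 is joined by a single bond to C6, a carbon that bears one hydrogen, and C6 is doubly bonded to C4, the ketene carbon, which is in turn doubly bonded to O2. Seen from C6, the group on that carbon is an acetyl group, with C1 and O10 as its carbonyl. C4 bears no group apart from O2 and C6. The reacting chain of this molecule runs O10, C1, C6, C4, and its two ends are the atoms that gain a new bond.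

The alkyne is `CC[C:7]#[CH:8]`. C7 and C8 are joined by the triple bond. C7 is the inner alkyne carbon and bears an ethyl group; C8 is the terminal one and bears a hydrogen. The labels pair the ends: the ethyl-bearing C7 goes to the ketene carbon C4, and the hydrogen-bearing C8 goes to the carbonyl oxygen O10.

The product is a six-membered ring with one ring oxygen and a ring carbonyl group: `CC[c:7]1[c:4](=[O:2])[cH:6][c:1](C)[o:10][cH:8]1`. Walking round it from the oxygen, one meets O10, C8, C7, C4, C6 and C1, and from C1 the ring returns to O10. C8 keeps its hydrogen and stands next to the ring oxygen; C7 keeps its ethyl group and stands next to C4; C6 keeps its hydrogen between C4 and C1; C1 keeps its methyl group next to O10. O2 is drawn doubly bonded to C4 on both sides of the arrow.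

The remaining bonds change order in the same step, as drawn: O10-C1 drops to a single bond, C6-C4 drops to a single bond, C1-C6 rises to a double bond, and C8-C7 drops from a triple to a double bond.

Energies are electronic, at B3LYP-D3(BJ)/def2-SVP in the gas phase, counted from the complex of the two partners; how far a bond has come means the share made of its change in Wiberg bond order between the path's two ends. The barrier comes to 20.4 kcal/mol, the reaction energy to -59.0 kcal/mol. The saddle point has O10-C8 at 2.20 Å (bond order 0.19) and C4-C7 at 2.12 Å (bond order 0.32). At the saddle point the two forming bonds have come 24% of their way on the mean; its class, 102 steps computed alike, has a median of 24%, with eight of ten from 15% to 27%: this step lies inside that span. Halved at the median of their reaction energies, -58.8 kcal/mol, these steps show a median of 21% at the saddle points of the more downhill half and of 26% in the other half: in this class the bonds have come less far at the saddle points of the more downhill steps; this step is of the more downhill half. Beside two other classes computed alike, from the most downhill on, each with its median reaction energy and the median of how far the bonds have come at its saddle points: this step's own class, 102 steps: -58.8 kcal/mol, 24%; 39 steps of the kind a 1,3-dipolar cycloaddition of a nitrone to an imine: -12.6 kcal/mol, 44%; 215 steps of the kind a loss of dinitrogen from a 2,5-disubstituted tetrazole to a nitrile imine: +18.9 kcal/mol, 68%. In 0 of every 100 steps of this step's class the bond that stands in O10-C8's place is further along at the saddle point than the one in C4-C7's, in 81 the other way round; in 19 the two are level or no call can be made; for this step no call can be made. Within 9 points of the median of this step's class: there lie eight of ten or more of its steps, and so much a next step of the class has to allow for; less far the more downhill that next step is.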